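The bonds to make in `COC/[C:2](C)=[S+:5]/[O-:8].C[C:1]#[C:9]Br>>COC[C@@:2]1(C)[S:5][O:8][C:1](C)=[C:9]1Br` are C2-C9 and O8-C1. As drawn, from left to right, this step is a 1,3-dipolar cycloaddition of a sulfine (a thiocarbonyl oxide) to an alkyne. What do you have on the left? One molecule is the sulfine. Its carbon, C2, carries a methyl group and a methoxymethyl group, and that second group reaches C2 through its methylene end. C2 is double-bonded to S5, and S5 carries O8. S5 bears nothing beyond C2 and O8. Where are the formal charges? There is a plus on S5 and a minus on O8. The other molecule is the alkyne, with a triple bond between C1 and C9. Which end bears what? C1 carries a methyl group, and C9 carries a bromine atom. Now pair up the ends. The new bond C2-C9 joins the sulfine carbon to the bromine-bearing carbon, and the new bond O8-C1 joins the sulfine oxygen to the methyl-bearing carbon. And what has to be broken? As drawn, no atom parts from a neighbour. C2-S5 drops to a single bond, and C9-C1 drops to a double bond. What do you get on the right? You get a five-membered ring of C2, S5, O8, C1 and C9, with both formal charges gone. C2 is now a stereocentre with four single bonds, to its methyl group, its methoxymethyl group, S5 and C9. C1 keeps its methyl group and C9 its bromine atom, at the two ends of the one double bond in the ring. The geometries come from B3LYP-D3(BJ)/def2-SVP; the barriers, electronic energies in the gas phase, count from the separated molecules. 11.9 kcal/mol at B3LYP-D3(BJ)/def2-SVP, 20.2 kcal/mol at B3LYP-D3(BJ)/def2-TZVP: this step's barrier moves by +8.3 kcal/mol between the two. For that change the class's median is +8.2 kcal/mol over 511 steps computed alike; eight of ten lie between +6.9 kcal/mol and +9.8 kcal/mol; this step lies inside that span. For a next step of this class computed alike: add the class's median to the barrier at B3LYP-D3(BJ)/def2-SVP and allow for 1.6 kcal/mol: so near the sum came to the barrier at B3LYP-D3(BJ)/def2-TZVP in eight of ten or more of these steps. Held against this step: the sum, 20.1 kcal/mol, lies 0.1 kcal/mol from the barrier at B3LYP-D3(BJ)/def2-TZVP, 20.2 kcal/mol: inside the allowance.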